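The molecule `[O-:6][N+:4]#[C:1]Cl` carries a chlorine on C1, a nitrogen N4 next to it and a bare oxygen O6 at the other end. This nitrile oxide meets the alkene `O=[N+]([O-])/[CH:8]=[CH:5]/C1CC1`, with its double bond between C8 and C5. C8 bears the nitro group, and C5 bears the cyclopropyl group. The two groups stand trans across that bond as drawn.

Which end of the nitrile oxide meets which alkene carbon? Two answers exist. On the nitro-bearing carbon at carbon path, here the first path, C1-C8 and O6-C5 form. On the nitro-bearing carbon at oxygen path, here the second path, C1-C5 and O6-C8 form. The atom labels can be read from the first path as written: `Cl[C:1]#[N+:4][O-:6].O=[N+]([O-])/[CH:8]=[CH:5]/C1CC1>>O=[N+]([O-])[C@@H:8]1[C:1](Cl)=[N:4][O:6][C@H:5]1C1CC1`. That path closes the ring of `O=[N+]([O-])[C@@H:8]1[C:1](Cl)=[N:4][O:6][C@H:5]1C1CC1`, where the nitro-bearing carbon is joined to the chlorine-bearing carbon. The second path closes the ring of `O=[N+]([O-])[C@@H:8]1[O:6][N:4]=[C:1](Cl)[C@H:5]1C1CC1`, where the nitro-bearing carbon is joined to the ring oxygen. Each ring holds five atoms: C1, N4, O6 and the two alkene carbons.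

Which pairing should be the more accessible one? From the structures one would expect the nitro group to leave the alkene electron-poor. The forecaster reasoned that C5 should be the site of attack for a nucleophilic partner and that C8 should be the site that stabilises negative charge. It reasoned that O6 would be the nucleophile-like end of the dipole and that C1 would be the electrophile-like end. Matching these tendencies should send O6 to C5 and C1 to C8. The forecaster argued that the bare oxygen should face the cyclopropyl-bearing carbon and that this pairing would keep the cyclopropyl group away from the chlorine. The second path would invert the electronic matching and would join the chlorine-bearing carbon to the cyclopropyl-bearing carbon. The forecaster expected that both counts would raise the barrier of the second path. It judged that the chlorine would blunt the preference somewhat and that the gap would still be clear. The forecaster expected that the nitro-bearing carbon at carbon path would have the lower barrier.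

Energies are given in electronic energy at ωB97M-V/def2-TZVP//B3LYP-D3(BJ)/def2-SVP in the gas phase, unless something else is named, and a barrier is counted from the separated molecules. For the order of the two barriers, the blind forecast that the nitro-bearing carbon at carbon path would have the lower barrier holds: the barrier in electronic energy above the separated molecules at ωB97M-V/def2-TZVP//B3LYP-D3(BJ)/def2-SVP in the gas phase on the nitro-bearing carbon at carbon path, 8.7 kcal/mol, is lower than that on the nitro-bearing carbon at oxygen path, 10.3 kcal/mol. The blind forecast of 3.0 kcal/mol for the gap by which the nitro-bearing carbon at carbon path would lie below the other, both barriers taken in electronic energy above the separated molecules at ωB97M-V/def2-TZVP//B3LYP-D3(BJ)/def2-SVP in the gas phase, came out 1.4 kcal/mol too large, which counts as a hit. The nitro-bearing carbon at carbon path is favoured over the nitro-bearing carbon at oxygen path, of the paths computed: the barrier in electronic energy above the separated molecules at ωB97M-V/def2-TZVP//B3LYP-D3(BJ)/def2-SVP in the gas phase of the nitro-bearing carbon at oxygen path lies 1.6 kcal/mol above that of the nitro-bearing carbon at carbon path.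

How far have the new bonds come at the two saddle points? The bond orders are of Wiberg's kind, in the IAO basis and the charges are IAO charges, at B3LYP-D3(BJ)/def2-SVP. The transition state is early in both paths, and the two paths are about the same in the mean share of their change in bond order that the two forming bonds have made and the charge on C1, all at the transition state.

What then sets the two transition states apart? The balance between the new bonds is one candidate. C1-C8 and O6-C5 are about equally far along at the transition state of the nitro-bearing carbon at carbon path. Set beside the second path, the synchronicity at the transition state of the nitro-bearing carbon at oxygen path, 0.78, is smaller than that at the transition state of the nitro-bearing carbon at carbon path, 0.94.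

What do the reacting atoms carry at these saddle points? For the oxygen of the dipole, the charge on O6 at the transition state of the nitro-bearing carbon at carbon path, -0.31 e, is more negative than that at the transition state of the nitro-bearing carbon at oxygen path, -0.27 e. The alkene carbons on the first path carry a charge of -0.14 e on C8 at the transition state of the nitro-bearing carbon at carbon path and a charge of -0.06 e on C5. Those on the second path carry a charge of -0.09 e on C8 at the transition state of the nitro-bearing carbon at oxygen path and a charge of -0.11 e on C5.

What of the two products? With the rings closed, the reaction energy in electronic energy between the separate, relaxed molecules of the two sides at ωB97M-V/def2-TZVP//B3LYP-D3(BJ)/def2-SVP in the gas phase on the nitro-bearing carbon at oxygen path, -58.3 kcal/mol, is lower than that on the nitro-bearing carbon at carbon path, -55.3 kcal/mol.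

A second pair of barriers comes from the method that supplied the geometries. The barrier in electronic energy above the separated molecules at B3LYP-D3(BJ)/def2-SVP in the gas phase on the nitro-bearing carbon at oxygen path, 5.0 kcal/mol, is higher than that on the nitro-bearing carbon at carbon path, 3.9 kcal/mol.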